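The question: trace the step `[cH:1]1[cH:8][n:2][n:5][cH:6][n:11]1.O=[N+]([O-])/[CH:7]=[CH:3]/C1CC1>>O=[N+]([O-])[C@@H:7]1[C@H:6]2[N:5]=[N:2][C@H:8]([CH:1]=[N:11]2)[C@H:3]1C1CC1` along its path, from the two partners to the bicyclic product, and say where its transition state lies and how the new bonds change.

Answer. In `[cH:1]1[cH:8][n:2][n:5][cH:6][n:11]1`, a six-membered ring with three nitrogen atoms, the reacting ring atoms are C8 and C6, and each carries one hydrogen. C8 sits between C1 and N2, with one carbon neighbour and one nitrogen neighbour. C6 sits between N5 and N11, with a nitrogen atom on both sides. In `O=[N+]([O-])/[CH:7]=[CH:3]/C1CC1` the double bond C3-C7 has the nitro group on C7 and the cyclopropyl group on C3. As drawn, from left to right, this step is a Diels-Alder reaction of an azine with an alkene or allene.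

The labels pair C8 with C3 and C6 with C7, so C8-C3 and C6-C7 form. C3-C7 drops to a single bond. N2-N5 rises to a double bond, and C1-N11 rises to a double bond. C8-N2, N5-C6, C1-C8 and C6-N11 drop to single bonds. In the product `O=[N+]([O-])[C@@H:7]1[C@@H:6]2[N:11]=[CH:1][C@@H:8]([N:2]=[N:5]2)[C@H:3]1C1CC1`, C6 stands next to the carbon with the nitro group, and C8 stands next to the carbon with the cyclopropyl group. C3 and C7 form a two-carbon bridge between C6 and C8, beside the bridge through N2 and N5 and the bridge through C1 and N11.

For the path, unless something else is named, an energy here is an electronic energy at B3LYP-D3(BJ)/def2-SVP in the gas phase and a barrier is counted from the complex of the two partners. Likewise, by bond order is meant the Wiberg bond order in the IAO basis, by charge the IAO charge.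

The distances to watch are C8-C3 and C6-C7: at 25% of the stretch of the path in which the bonds change, the electronic energy at B3LYP-D3(BJ)/def2-SVP in the gas phase is 20.0 kcal/mol above the complex of the two partners, with C8-C3 at 2.42 Å (bond order 0.12), C6-C7 at 2.40 Å (0.12).

Where does the transition state lie? The transition state comes at 56% of the stretch of the path in which the bonds change. At that saddle point the calculation finds a barrier of 27.9 kcal/mol at B3LYP-D3(BJ)/def2-SVP in the gas phase, in electronic energy, above the complex of the two partners. Beside it stands a barrier of 28.3 kcal/mol at ωB97M-V/def2-TZVP//B3LYP-D3(BJ)/def2-SVP in the gas phase, in electronic energy, above the complex of the two partners.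

How far have the two forming bonds come there? The two forming bonds have made 45% of their change in bond order at the transition state, on average: by that measure (under 40% early, over 60% late) it is central; where it lies on the way, in per cent of the stretch, is another measure. Does one of the two stand further along at that point? C6-C7 and C8-C3 are about equally far along at the transition state.

Do C8-C3 and C6-C7 change together or one after the other? Along the path C6-C7 and C8-C3 change together. C8-C3 reaches half of its change at 59% of the stretch of the path in which the bonds change, and C6-C7 reaches half of its change at 59% of that stretch. Along the path the bonds change in one stage.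

C8 and C3, with C6 and C7, are again the atoms to look at: at 74% of the stretch of the path in which the bonds change, the electronic energy at B3LYP-D3(BJ)/def2-SVP in the gas phase is 22.1 kcal/mol above the complex of the two partners, with C8-C3 at 1.94 Å (bond order 0.65), C6-C7 at 1.89 Å (0.67).

At 74% of that stretch the path is not yet at its end: the energy there lies 23.7 kcal/mol above the minimum at the product end of the path. The step has a reaction energy of -1.6 kcal/mol at B3LYP-D3(BJ)/def2-SVP in the gas phase, in electronic energy, between the minima at the two ends of the path. B3LYP-D3(BJ)/def2-SVP puts this step's reaction energy too high: on the same geometries ωB97M-V/def2-TZVP gives -8.7 kcal/mol.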